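What could the forecaster see? It had two structures, the bonds that change, a level and a medium, and it had no number at all. The drawing in front of it was this: `C/[N+:7]([CH2-:4])=[CH:9]\C.CO[CH:8]=[CH2:5]>>CO[C@@H:8]1[C@@H:9](C)[N:7](C)[CH2:4][CH2:5]1`. The step drawn here, read from left to right, is a 1,3-dipolar cycloaddition of an azomethine ylide to an alkene. Partner A is `[CH2-:4]/[N+:7](C)=[CH:9]/C`, which bears C4, N7 and C9, and partner B is `[CH2:5]=[CH:8]OC`, which bears C5 and C8.

Some things can be read straight off that drawing. C4 carries the formal negative charge and N7 the formal positive charge. N7 is doubly bonded to C9 and bears a methyl group, and C9 bears a methyl group as well. C8 bears the methoxy group and is doubly bonded to the terminal carbon C5. C4-C5 and C9-C8 are the new bonds, while C9-N7 drops to a single bond and C8-C5 drops to a single bond. The product holds a ring of five atoms.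

What could it not see? It could not see how high the climb is, how long the new bonds are at the transition state, or how far they have come there. For those it had only reasoning. The forecaster reasoned that partner A was the electron-rich partner. It reasoned that the oxygen on C8 pushed density toward C5. The forecaster judged C4 to be the most nucleophilic end of partner A. It expected C4 to pair with C5, the alkene carbon with the largest orbital lobe. The forecaster expected C4-C5 to be the shorter forming bond at the transition state and C9-C8 the longer one. The forecaster argued that partner B was not electron-poor. It thought the orbital match with partner A would be only moderate, so the barrier should stand above that for an activated alkene. The forecaster expected both new bonds to be still long at the transition state, and it pictured that transition state as early.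

Each of these claims now needs its own test, and the plainest test is distance. What separates the atoms at the saddle point? The optimised structure has C9-C8 at 2.39 Å at the transition state. The forecast of 2.45 Å for C9-C8 is 0.06 Å longer than the calculated value and counts as a hit. Across the other gap stands C4-C5 at 2.49 Å: the forecast of 2.15 Å for C4-C5 is 0.34 Å shorter than the calculated value. The guess that C4-C5 would be the shorter forming bond does not hold: it is the longer one. A distance needs a yardstick, and the closed ring supplies one, with C9-C8 at 1.56 Å at the product end of the path and C4-C5 at 1.55 Å.

Distances still leave open how much bonding exists across those gaps, so bond orders have to be consulted. Here bond orders are Wiberg bond orders in the IAO basis and charges are IAO charges, at B3LYP-D3(BJ)/def2-SVP. The saddle point carries a C9-C8 bond order of 0.26 at the transition state and a C4-C5 bond order of 0.27. The two forming bonds have made 24% of their change in bond order on average. The blind forecast that the transition state would be early holds: the transition state is early.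

What of the bonds inside the two partners? The same structure holds a C9-N7 bond order of 1.31 at the transition state, a C8-C5 bond order of 1.60 and a C4-N7 bond order of 1.30. And how do the two new bonds relate to each other? At the transition state, C4-C5 and C9-C8 are about equally far along, with a synchronicity of 1.00 at the transition state. Over the whole route, along the path C4-C5 and C9-C8 change together, and the path has a single stage.

Has any charge crossed between the partners by then? Partner A has given up 0.11 e of charge at the transition state, and partner B has taken up 0.11 e of charge at the transition state.

That leaves the energies, and a sceptic wants the convention stated before any of them: what follows is enthalpy at ωB97M-V/def2-TZVP on geometries from B3LYP-D3(BJ)/def2-SVP in the gas phase, with each barrier counted from the separated molecules, wherever nothing else is named. What must be paid to bring the partners into shape? The electronic distortion energy of partner B at B3LYP-D3(BJ)/def2-SVP in the gas phase, 4.7 kcal/mol, is smaller than that of partner A, 6.7 kcal/mol. Against that bill stands an electronic interaction energy of -12.5 kcal/mol between the two distorted partners at the transition state at B3LYP-D3(BJ)/def2-SVP in the gas phase. And what separates the two ends of the step? The full step carries a reaction energy of -70.7 kcal/mol at ωB97M-V/def2-TZVP//B3LYP-D3(BJ)/def2-SVP in the gas phase, in enthalpy, between the separate, relaxed molecules of the two sides.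

How high, then, is the barrier itself? The barrier in enthalpy above the separated molecules in the gas phase, always with the saddle point and the minima on both sides as optimised at B3LYP-D3(BJ)/def2-SVP, comes to 6.8 kcal/mol at B3LYP/6-31G(d), 4.0 kcal/mol at ωB97X-D/def2-TZVP and 2.7 kcal/mol at ωB97M-V/def2-TZVP. The blind forecast of 15.0 kcal/mol for the barrier in enthalpy above the separated molecules at ωB97M-V/def2-TZVP//B3LYP-D3(BJ)/def2-SVP in the gas phase lies 12.3 kcal/mol over the calculated value.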